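`O=[S@:1]1[O:7][CH2:2][CH:4]=[CH:5][C@H:8]1c1ccncc1`

Sultine notes: one saddle point, several barriers. The ring as drawn has six members: S1, O7, C2, C4, C5 and C8. S1 carries an exocyclic oxygen and is bonded to O7 and C8. O7 is bonded to the methylene carbon C2, C8 carries a hydrogen and a pyridine ring, joined at the carbon opposite the ring nitrogen, and C4 and C5 share the ring's double bond.

The step as drawn: `O=[S@:1]1[O:7][CH2:2][CH:4]=[CH:5][C@H:8]1c1ccncc1>>O=[S:1]=[O:7].c1cc(/[CH:8]=[CH:5]\[CH:4]=[CH2:2])ccn1`. The step drawn here, read from left to right, is a retro-hetero-Diels-Alder loss of sulfur dioxide from a sultine to a diene. Reading the two sides against each other, C8-S1 and C2-O7 break. C8-C5 rises to a double bond, C4-C2 rises to a double bond, C5-C4 drops to a single bond, and O7-S1 rises to a double bond, so S1 leaves with both oxygens as sulfur dioxide. At the transition state the reacting atoms form a ring of six atoms, and the shape is exo.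

How high does this saddle point stand above the sultine? What does that number become as the kind of energy changes, and where does the count begin?

Convention for these notes: the level is ωB97M-V/def2-TZVP//B3LYP-D3(BJ)/def2-SVP in the gas phase and the energies are given in electronic energy, unless something else is named; a barrier is counted from the reactant at its lowest located minimum. Start with the bare energy: the sultine faces a barrier of 31.6 kcal/mol in electronic energy above the reactant at its lowest located minimum at ωB97M-V/def2-TZVP//B3LYP-D3(BJ)/def2-SVP in the gas phase.

Now the ladder of energy kinds, one rung at a time. Zero-point energy is the vibrational energy that a molecule keeps even in its ground vibrational state. With that term included, the sultine faces a barrier of 30.0 kcal/mol in electronic energy with zero-point energy above the reactant at its lowest located minimum at ωB97M-V/def2-TZVP//B3LYP-D3(BJ)/def2-SVP in the gas phase. The next rung carries a barrier of 30.1 kcal/mol in enthalpy above the reactant at its lowest located minimum at ωB97M-V/def2-TZVP//B3LYP-D3(BJ)/def2-SVP in the gas phase. The rung after it carries a barrier of 30.2 kcal/mol in free energy (harmonic, 1 atm) above the reactant at its lowest located minimum at ωB97M-V/def2-TZVP//B3LYP-D3(BJ)/def2-SVP in the gas phase. Swapping the standard state leaves the saddle point with a barrier of 30.2 kcal/mol in free energy (harmonic, 1 M) above the reactant at its lowest located minimum at ωB97M-V/def2-TZVP//B3LYP-D3(BJ)/def2-SVP in the gas phase. A different handling of the low modes gives a barrier of 29.9 kcal/mol in free energy (low modes after Grimme, 1 atm) above the reactant at its lowest located minimum at ωB97M-V/def2-TZVP//B3LYP-D3(BJ)/def2-SVP in the gas phase. Both changes at once give a barrier of 29.9 kcal/mol in free energy (low modes after Grimme, 1 M) above the reactant at its lowest located minimum at ωB97M-V/def2-TZVP//B3LYP-D3(BJ)/def2-SVP in the gas phase.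

From where is all this counted? The path itself starts from a minimum of its own, and that zero gives a barrier of 31.6 kcal/mol in electronic energy above the minimum at the reactant end of the path at ωB97M-V/def2-TZVP//B3LYP-D3(BJ)/def2-SVP in the gas phase.

Where does the step lead? The step has a reaction energy in electronic energy between the minima at the two ends of the path at B3LYP-D3(BJ)/def2-SVP in the gas phase that comes to 9.8 kcal/mol. It also has a reaction energy in electronic energy between the minima at the two ends of the path at ωB97M-V/def2-TZVP//B3LYP-D3(BJ)/def2-SVP in the gas phase that comes to 7.7 kcal/mol.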